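`C[C:5]#[N+:1][C-:4](c1ccc([N+](=O)[O-])cc1)[CH:9]=[CH2:2]>>C[C:5]1=[N:1][C:4](c2ccc([N+](=O)[O-])cc2)=[CH:9][CH2:2]1`

`CO[C-:4]([CH:9]=[CH2:2])[N+:1]#[C:5]C>>CO[C:4]1=[CH:9][CH2:2][C:5](C)=[N:1]1`

Taken from left to right as drawn, the one reaction is a 1,5-electrocyclisation of a C-vinyl nitrile ylide and so is the other.

One group is all that changes between the two: the 4-nitrophenyl member has a 4-nitrophenyl group where the methoxy member has a methoxy group. On the left-hand side each member is an open chain: C5 triply bonded to N1, N1 bonded to C4, C4 bonded to C9, and C9 doubly bonded to the terminal methylene carbon C2. That chain carries formal charges, plus on N1 and minus on C4. On the right-hand side each member is a five-membered ring of one nitrogen and four carbons, with no formal charge on it.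

The bond changes are the same for both members. C5-C2 forms; it is the one new bond, and it closes the ring. C4-C9 rises to a double bond. C9-C2 drops to a single bond. C5-N1 is drawn triple on the left and double on the right. No bond is gone outright.

The changed group sits on C4 on both sides, in the chain and in the ring. That puts it directly on an atom whose bond changes: C4 is an end of C4-C9, and of neither C5-C2 nor C9-C2. In the methoxy member the group is bonded to C4 through its oxygen. In the 4-nitrophenyl member it is bonded through a ring carbon of the benzene ring, with the nitro group para to that carbon.

Structures are not part of the comparison: reactants and products are those optimised at B3LYP-D3(BJ)/def2-SVP for both levels; lower means further towards the negative; at 1.0 kcal/mol or less apart, two reaction energies are too close to call; the four reaction energies are electronic energies, computed for the gas phase; either member's reaction energy is a difference between the reactant and the product, each at its lowest located minimum: right-hand side less left-hand side.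

The 4-nitrophenyl member has a reaction energy of -41.6 kcal/mol at B3LYP/def2-SVP, the methoxy member one of -44.9 kcal/mol: a difference of 3.3 kcal/mol, and the methoxy member lies lower.

Taken at B3LYP-D3(BJ)/def2-SVP, the reaction energy is -42.1 kcal/mol in the 4-nitrophenyl member's case and -45.8 kcal/mol in the methoxy member's; the difference comes to 3.7 kcal/mol, and the lower value belongs to the methoxy member.

Run the methoxy member's reaction forwards and the 4-nitrophenyl member's backwards, on paper: the energy of that exchange is the methoxy member's reaction energy less the 4-nitrophenyl member's.

The 4-nitrophenyl member's reaction energy shifts by -0.5 kcal/mol between B3LYP/def2-SVP and B3LYP-D3(BJ)/def2-SVP; the methoxy member's shifts by -0.9 kcal/mol; that takes the difference from -3.3 kcal/mol to -3.7 kcal/mol: a change of 0.4 kcal/mol.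

Within the class (112 counted pairs from 98 reactions), one reaction energy shifts by 0.9 kcal/mol and a pair's difference by 0.5 kcal/mol (median sizes); in eight pairs out of ten the difference changes by 1.0 kcal/mol at most; a lower member can be named at B3LYP/def2-SVP in 85 pairs: at B3LYP-D3(BJ)/def2-SVP the same member is lower in 77, the other in none, and the call is too close in 8; this pair was itself counted.

In the case of one more pair from this class, the difference at B3LYP/def2-SVP is kept as the estimate at B3LYP-D3(BJ)/def2-SVP, with 1.0 kcal/mol either way covering eight cases out of ten; in 77 of the 85 ranked pairs the lower member stays the same; the 0.5 kcal/mol of a difference compares with 0.9 kcal/mol for a reaction energy on its own: larger, though not double; what is measured is the change of level, not the error of either level.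

The rule, applied to this pair, misses by 0.4 kcal/mol, within the 1.0 kcal/mol allowed; the methoxy member stays the lower member, at B3LYP/def2-SVP and at B3LYP-D3(BJ)/def2-SVP.

How often such an estimate holds was counted on some computed cases of the class; for further cases it may hold less often.

B3LYP-D3(BJ)/def2-SVP puts the reaction energies too high: on the same geometries ωB97M-V/def2-TZVP gives -52.0 kcal/mol for the 4-nitrophenyl member and -54.4 kcal/mol for the methoxy member.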